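`N#CC[S:4](=O)CC#N.Fc1cc(F)cc([C:5](=[O:1])[O:7][OH:6])c1`

The sulfur atom S4 already carries one oxygen and two cyanomethyl groups, each a methylene carbon bearing a cyano group. In the peracid, O6 bears H6 and is joined to O7, and O7 is bonded to the carbonyl carbon C5. That carbon holds O1 by a double bond and also carries a phenyl ring with two fluorine atoms, both meta to C5. The reaction as drawn is `N#CC[S:4](=O)CC#N.Fc1cc(F)cc([C:5](=[O:1])[O:7][OH:6])c1>>N#CC[S:4](=O)(CC#N)=[O:6].Fc1cc(F)cc([C:5]([OH:1])=[O:7])c1`. Comparing the two sides, S4-O6 forms and O6-O7 breaks. O6-H6 breaks and H6-O1 forms, which moves H6 from O6 to O1. C5-O1 drops to a single bond, and O7-C5 rises to a double bond. As drawn, from left to right, this step is an oxidation of a sulfoxide to a sulfone by a peracid. The barrier is computed for the neutral sulfoxide and the neutral peracid in the gas phase, so it gives no rate, and this step alone does not show how a sulfoxide compares with its sulfide.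

How high is the saddle point of this step, and how far does that figure depend on the kind of energy quoted? To begin with the bare electronic energy, what follows is electronic energy at ωB97M-V/def2-TZVP on geometries from B3LYP-D3(BJ)/def2-SVP in the gas phase, with each barrier counted from the separated molecules, wherever nothing else is named. The calculation gives a 22.5 kcal/mol barrier at ωB97M-V/def2-TZVP//B3LYP-D3(BJ)/def2-SVP in the gas phase, in electronic energy, above the separated molecules. Zero-point energy is the vibrational energy that a molecule keeps even in its lowest vibrational state. Counting it, the step has a 22.1 kcal/mol barrier at ωB97M-V/def2-TZVP//B3LYP-D3(BJ)/def2-SVP in the gas phase, in electronic energy with zero-point energy, above the separated molecules. Going from electronic energy to electronic energy with zero-point energy at B3LYP-D3(BJ)/def2-SVP in the gas phase moves the barrier, counted from the separated molecules, by 0.4 kcal/mol: the two values count as about the same. What happens on passing to enthalpy? The saddle point then stands at a 22.2 kcal/mol barrier at ωB97M-V/def2-TZVP//B3LYP-D3(BJ)/def2-SVP in the gas phase, in enthalpy, above the separated molecules. Going from electronic energy to enthalpy at B3LYP-D3(BJ)/def2-SVP in the gas phase moves the barrier, counted from the separated molecules, by 0.3 kcal/mol: the two values count as about the same. And in free energy? Here the computed value is a 33.1 kcal/mol barrier at ωB97M-V/def2-TZVP//B3LYP-D3(BJ)/def2-SVP in the gas phase, in free energy (harmonic, 1 atm), above the separated molecules. Going from electronic energy to free energy (harmonic, 1 atm) at B3LYP-D3(BJ)/def2-SVP in the gas phase raises the barrier, counted from the separated molecules, by 10.6 kcal/mol. The treatment of the low modes is a further choice, and it brings a 35.6 kcal/mol barrier at ωB97M-V/def2-TZVP//B3LYP-D3(BJ)/def2-SVP in the gas phase, in free energy (low modes after Grimme, 1 atm), above the separated molecules. The standard state is the remaining choice, for which the two treatments give a 31.2 kcal/mol barrier at ωB97M-V/def2-TZVP//B3LYP-D3(BJ)/def2-SVP in the gas phase, in free energy (harmonic, 1 M), above the separated molecules and a 33.7 kcal/mol barrier at ωB97M-V/def2-TZVP//B3LYP-D3(BJ)/def2-SVP in the gas phase, in free energy (low modes after Grimme, 1 M), above the separated molecules.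

Where does the step lead? The step shows a -56.5 kcal/mol reaction energy at B3LYP-D3(BJ)/def2-SVP in the gas phase, in electronic energy, between the minima at the two ends of the path. The path also has a -71.5 kcal/mol reaction energy at ωB97M-V/def2-TZVP//B3LYP-D3(BJ)/def2-SVP in the gas phase, in electronic energy, between the minima at the two ends of the path.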